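Start with the groups you can read off `C[C@@H:1]1[CH:3]=[C:8](C2CCCC2)[O:6]1>>C/[CH:1]=[CH:3]/[C:8](C1CCCC1)=[O:6]`: a methyl group and one hydrogen on C1, a cyclopentyl group on C8, and one hydrogen on C3, the carbon between them. As drawn, from left to right, this step is a four-electron ring opening of a 2H-oxete.

What is the reactant, then? Walk round its ring and you count four atoms: C1, C3, C8 and O6. C1 is the saturated ring carbon, and you can see that it is a stereocentre, drawn with a defined configuration. It is bonded to C3 and to O6. C3 and C8 share the one carbon-carbon double bond of the ring. O6 is the ring oxygen, and it holds two single bonds, one to C1 and one to C8. So the cyclopentyl group stands on an alkene carbon that also carries the oxygen, while the methyl group stands on the saturated carbon at the other side of that oxygen.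

Which bonds change? O6-C1 breaks, and with that the ring is open. O6-C8 rises to a double bond. C8-C3 drops to a single bond. C3-C1 rises to a double bond. How many hydrogens shift? None: each carbon keeps the hydrogens and the group it began with.

What is new in `C/[CH:1]=[CH:3]/[C:8](C1CCCC1)=[O:6]`? You now have an open-chain ketone, with O6 as its carbonyl oxygen on C8, and a new carbon-carbon double bond at C1 and C3, drawn trans.

Electronic energies in the gas phase, barriers from the reactant at its lowest located minimum; both levels on geometries from B3LYP-D3(BJ)/def2-SVP.

This step's barrier reads 25.0 kcal/mol at B3LYP/def2-SVP and 24.0 kcal/mol at B3LYP-D3(BJ)/def2-SVP, a move by -1.0 kcal/mol. The 206 steps of its class computed alike show -0.5 kcal/mol in the median for that change, eight of ten between -0.9 kcal/mol and 0.0 kcal/mol: this step lies under the lower end of that span. A small median move, -0.5 kcal/mol: on a next step of this class computed alike allow for 0.5 kcal/mol around the barrier at B3LYP/def2-SVP with the median added: so near the sum came to the barrier at B3LYP-D3(BJ)/def2-SVP in eight of ten or more of these steps. For this step too the sum came within the allowance: 24.5 kcal/mol, 0.5 kcal/mol from its barrier at B3LYP-D3(BJ)/def2-SVP.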